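Question: which bonds does the step `N#C[C:7]1=[C:10](C#N)[C@H:6]2[CH2:3][CH2:1][C@@H:5]1[CH:4]=[C:2]2Br>>N#C[c:7]1[c:10](C#N)[cH:6][c:2](Br)[cH:4][cH:5]1.[CH2:3]=[CH2:1]` break and make, and what is attached to its reacting atoms?

The step drawn here, read from left to right, is a retro-Diels-Alder loss of an alkene from a bicyclooctadiene to an arene.

C6-C3 and C5-C1 are the two bonds to be broken, and no new bond joins two atoms that stand apart in the reactant. The reactant `N#C[C:10]1=[C:7](C#N)[C@H:5]2[CH:4]=[C:2](Br)[C@@H:6]1[CH2:3][CH2:1]2` is bicyclic: the bridgehead carbons C6 and C5, each bearing one hydrogen, are linked by three bridges of two carbons each. One bridge is C3-C1, made of two methylene groups. The second is C10-C7, a double bond with a cyano group on each carbon. The third is C4-C2, a double bond with bromine on C2 and hydrogen on C4. C3 and C1 make up the ethene `[CH2:3]=[CH2:1]`, in which C1-C3 rises to a double bond. The six remaining carbons, C6, C10, C7, C5, C4 and C2, make up the ring of `N#C[c:7]1[cH:5][cH:4][c:2](Br)[cH:6][c:10]1C#N`, a bromobenzene with cyano groups on neighbouring carbons. C6-C10, C6-C2, C7-C5 and C5-C4, drawn single in the reactant, gain double-bond character in this ring. C10-C7 and C4-C2, drawn double in the reactant, stand in the same ring.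

The comparison is of electronic energies in the gas phase; by reaction energy is meant the difference between the separate, relaxed molecules of the two sides; one set of geometries, optimised at B3LYP-D3(BJ)/def2-SVP, serves both levels. At B3LYP-D3(BJ)/def2-SVP this step's reaction energy is 4.9 kcal/mol; at ωB97M-V/def2-TZVP it is 7.3 kcal/mol, a shift of +2.4 kcal/mol. In this class, with 174 steps counted, the shift has a median of +3.6 kcal/mol, eight of ten from +2.5 kcal/mol to +5.3 kcal/mol; this step, one of those counted, lies under that span. As to a further step of the class, add 3.6 kcal/mol to the value at B3LYP-D3(BJ)/def2-SVP, and the result estimates that step's reaction energy at ωB97M-V/def2-TZVP, with a margin of 1.7 kcal/mol, as far as that span reaches from the median; the margin is on the shift between the two levels alone, not on how accurate either level is. This step by the rule: 4.9 kcal/mol plus 3.6 kcal/mol comes to 8.5 kcal/mol, against 7.3 kcal/mol at ωB97M-V/def2-TZVP; the two values lie 1.2 kcal/mol apart, inside the margin; taken over unchanged, the value at B3LYP-D3(BJ)/def2-SVP would lie 2.4 kcal/mol from the one at ωB97M-V/def2-TZVP; a step beyond the span's end nearer the median can still lie inside the margin, which is the span's longer side.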